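A: Start with the drawings. `CC(=O)[C@@H:1]1[O:9][CH:6]=[C:7]1C` and `C[C:7]1=[CH:6][O:9][C@@H:1]1C(C)(C)C` are both four-membered rings holding one oxygen, with a methyl group on C7. The acetyl member bears an acetyl group on C1, and the tert-butyl member bears a tert-butyl group on that same atom.

B: Is C1 a reacting atom?

A: Yes. O9-C1 breaks and the ring opens. C7-C1 rises to a double bond, C6-C7 drops to a single bond, and O9-C6 rises to a double bond. The opened chains are `CC(=O)/C=C(\C)C=O` and `C/C(C=O)=C\C(C)(C)C`. The one change therefore sits directly on an atom that loses a bond.

B: What would one expect from these structures before any energy is in hand?

A: The forecaster pictured C1 turning electron-deficient or radical-like during the stretch of the carbon-oxygen bond. A group able to interact with that developing orbital should lower the barrier. The forecaster reasoned that the acetyl group would accept electron density from the weakening bond and from the oxygen lone pairs. The forecaster argued that the tert-butyl group would offer no such help. The forecaster concluded that the acetyl member would have the lower barrier, and it guessed a definite gap between the two. What follows is electronic energy at ωB97M-V/def2-TZVP on geometries from B3LYP-D3(BJ)/def2-SVP in the gas phase wherever nothing else is named, with each barrier counted from the reactant at its lowest located minimum. On the direction of the effect, the blind forecast that the acetyl member would have the lower barrier does not hold: the barrier in electronic energy above the reactant at its lowest located minimum at ωB97M-V/def2-TZVP//B3LYP-D3(BJ)/def2-SVP in the gas phase for the acetyl member, 31.4 kcal/mol, is higher than that for the tert-butyl member, 28.6 kcal/mol. The blind forecast of 2.5 kcal/mol for the gap by which the acetyl member would lie below the other, both barriers taken in electronic energy above the reactant at its lowest located minimum at ωB97M-V/def2-TZVP//B3LYP-D3(BJ)/def2-SVP in the gas phase, came out 5.3 kcal/mol too large.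

B: What separates the two barriers, read from one member to the other?

A: The barrier in electronic energy above the reactant at its lowest located minimum at ωB97M-V/def2-TZVP//B3LYP-D3(BJ)/def2-SVP in the gas phase of the acetyl member lies 2.8 kcal/mol above that of the tert-butyl member.

B: Now the transition states. The group stands on C1, so what about O9-C1, the bond that breaks there?

A: In the optimised saddle points, O9-C1 at the transition state of the acetyl member, 1.97 Å, is shorter than that bond at the transition state of the tert-butyl member, 2.02 Å.

B: Length is one measure. What is the other?

A: The bond orders are of Wiberg's kind, in the IAO basis, at B3LYP-D3(BJ)/def2-SVP. On that measure, the share of its change in bond order that O9-C1 has made at the transition state of the tert-butyl member, 50%, is larger than that at the transition state of the acetyl member, 44%.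

B: Where does each saddle point stand on the path?

A: The transition state is central in both members.

B: And where does each step end?

A: For the opened chains, the reaction energy in electronic energy between the separate, relaxed molecules of the two sides at ωB97M-V/def2-TZVP//B3LYP-D3(BJ)/def2-SVP in the gas phase for the acetyl member, -25.0 kcal/mol, is lower than that for the tert-butyl member, -18.1 kcal/mol.

B: What do the barriers look like with the method behind the geometries?

A: There, the barrier in electronic energy above the reactant at its lowest located minimum at B3LYP-D3(BJ)/def2-SVP in the gas phase for the tert-butyl member, 25.6 kcal/mol, is lower than that for the acetyl member, 27.0 kcal/mol.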